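Study notes for future me, one silicon group on the move. Start at the reactant end of the path, with the structures as drawn: `C[C:3](=[O:2])[C@@H:5](C1CCC1)[SiH:9](C)C>>C/[C:3]([O:2][SiH:9](C)C)=[CH:5]/C1CCC1`.

On the left, C3 carries a methyl group and a double bond to O2, and it is joined to C5. C5 holds one hydrogen, a cyclobutyl ring and Si9. Si9 holds one hydrogen and two methyl groups, so on the left silicon is bonded to carbon and hydrogen alone. On the right, Si9 is bonded to O2, and C3 and C5 share a double bond.

As drawn, from left to right, this step is a 1,3-shift of a silyl group from carbon to oxygen.

Reading the two sides against each other: Si9-O2 forms and Si9-C5 breaks. C3-O2 drops to a single bond, and C5-C3 rises to a double bond. O2 and C5 are both bonded to C3, so Si9 has to cross from one neighbour of C3 to the other. The methyl group on C3, the cyclobutyl ring on C5, and the hydrogen and two methyl groups on Si9 are the same on both sides. C5 is a stereocentre on the left; on the right it is a doubly bonded carbon, drawn with a defined alkene geometry.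

Those are the drawn facts. Housekeeping for the numbers: what follows is electronic energy at B3LYP-D3(BJ)/def2-SVP in the gas phase wherever nothing else is named, with each barrier counted from the minimum at the reactant end of the path. Bond orders are Wiberg bond orders in the IAO basis and charges are IAO charges.

From here, Si9 is the atom to keep an eye on, along with O2 and C5. Where does the transition state lie? The transition state lies at 53% of the stretch of the path in which the bonds change. Look at Si9-O2 and Si9-C5 there. At 53% of the stretch of the path in which the bonds change the electronic energy at B3LYP-D3(BJ)/def2-SVP in the gas phase is 37.8 kcal/mol above the minimum at the reactant end of the path, with Si9-O2 at 1.96 Å (bond order 0.40), Si9-C5 at 2.32 Å (0.35).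

What does the climb to that saddle point cost? The climb comes out as a 37.8 kcal/mol barrier in electronic energy above the minimum at the reactant end of the path at B3LYP-D3(BJ)/def2-SVP in the gas phase. Beside it stands a 33.9 kcal/mol barrier in electronic energy above the minimum at the reactant end of the path at ωB97M-V/def2-TZVP//B3LYP-D3(BJ)/def2-SVP in the gas phase. The path runs in one stage.

How far have the bond changes come at the saddle point? Judged by how far the bond changes have come at the transition state, 55% on average (under 40% early, over 60% late), the transition state is central; the per cent of the stretch says where it lies on the way, which is another measure.

Next, Si9 again, with O2 and C5, on the other side of the barrier. At 99% of the stretch of the path in which the bonds change the electronic energy at B3LYP-D3(BJ)/def2-SVP in the gas phase is 16.5 kcal/mol above the minimum at the reactant end of the path, with Si9-O2 at 1.74 Å (bond order 0.70), Si9-C5 at 2.85 Å (0.03). At 99% of that stretch the path is not yet at its end: the energy there lies 24.8 kcal/mol above the minimum at the product end of the path. The calculation finds a reaction energy in electronic energy between the minima at the two ends of the path at B3LYP-D3(BJ)/def2-SVP in the gas phase that comes to -8.3 kcal/mol.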